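How high is the barrier of this step, and how far does that number differ from one level of theory to another?

Let us begin with the drawing, because it already tells us a good deal: `F[C:4](=[CH2:9])[CH:3]=[O:5].CCO[C:7]1=[CH:2]CCC1>>CCO[C@:7]12CCC[C@H:2]1[CH2:9][C:4](F)=[CH:3][O:5]2`. Look at the fluorine-bearing molecule. C4 carries the fluorine atom and is joined by a double bond to C9, a methylene end. The other neighbour of C4 is C3, an aldehyde carbon with a double bond to O5. Now look at the ethoxy-bearing molecule. C7 carries the ethoxy group, and it has a double bond to C2, which has one hydrogen. Both of these carbons belong to a five-membered ring.

The step drawn here, read from left to right, is a hetero-Diels-Alder reaction of a heterodiene with an alkene. The ring that holds the reacting double bond sits under the diene's two inner atoms, and the group on that ring's reacting carbon points away from them.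

Comparing the two sides of the drawing tells us which bonds change. C9-C2 forms, and O5-C7 closes the new ring. C9-C4 drops to a single bond, and so do C3-O5 and C2-C7. C4-C3 rises to a double bond, so the fluorine atom ends up on a carbon-carbon double bond inside the product's ring. At the saddle point the reacting atoms form a ring of six atoms, and the shape is endo.

The saddle point and the minima on both sides were optimised at B3LYP-D3(BJ)/def2-SVP. Every other level here is a single point on those geometries. That leaves three questions. How high is the barrier at the geometry's own level? What do the other levels give? And how far does each value lie from the first one?

Here the level is B3LYP-D3(BJ)/def2-SVP in the gas phase, energies are told in electronic energy and a barrier is measured from the separated molecules, save where something else is named. On that footing, the step has a barrier that comes to 10.2 kcal/mol above the separated molecules, in electronic energy at B3LYP-D3(BJ)/def2-SVP in the gas phase. The first single point gives a barrier that comes to 19.4 kcal/mol above the separated molecules, in electronic energy at B3LYP/def2-SVP//B3LYP-D3(BJ)/def2-SVP in the gas phase. The second brings a barrier that comes to 9.3 kcal/mol above the separated molecules, in electronic energy at PBE0-D3(BJ)/def2-SVP//B3LYP-D3(BJ)/def2-SVP in the gas phase. The third yields a barrier that comes to 14.3 kcal/mol above the separated molecules, in electronic energy at ωB97X-D/def2-SVP//B3LYP-D3(BJ)/def2-SVP in the gas phase.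

Now take the whole step, from the two starting molecules to the product. The geometry's own level gives a reaction energy of -33.3 kcal/mol between the separate, relaxed molecules of the two sides, in electronic energy at B3LYP-D3(BJ)/def2-SVP in the gas phase. The single points follow in the same sequence, beginning with a reaction energy of -24.8 kcal/mol between the separate, relaxed molecules of the two sides, in electronic energy at B3LYP/def2-SVP//B3LYP-D3(BJ)/def2-SVP in the gas phase. Then comes a reaction energy of -41.5 kcal/mol between the separate, relaxed molecules of the two sides, in electronic energy at PBE0-D3(BJ)/def2-SVP//B3LYP-D3(BJ)/def2-SVP in the gas phase. The third single point brings a reaction energy of -38.6 kcal/mol between the separate, relaxed molecules of the two sides, in electronic energy at ωB97X-D/def2-SVP//B3LYP-D3(BJ)/def2-SVP in the gas phase.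

That brings us back to your question about the barrier, so let us set each single point against the geometry's own level. Starting again with the first single point, in electronic energy in the gas phase, the change from B3LYP-D3(BJ)/def2-SVP to B3LYP/def2-SVP//B3LYP-D3(BJ)/def2-SVP raises the barrier, counted from the separated molecules, by 9.2 kcal/mol. For the second, in electronic energy in the gas phase, the change from B3LYP-D3(BJ)/def2-SVP to PBE0-D3(BJ)/def2-SVP//B3LYP-D3(BJ)/def2-SVP moves the barrier, counted from the separated molecules, by 0.9 kcal/mol: the two values count as about the same. And for the third, in electronic energy in the gas phase, the change from B3LYP-D3(BJ)/def2-SVP to ωB97X-D/def2-SVP//B3LYP-D3(BJ)/def2-SVP raises the barrier, counted from the separated molecules, by 4.1 kcal/mol.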